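On seeing `C=[CH:6][C:3](O)(O)[NH:7][CH:9]=O` and its two products, the forecaster thought of a shift through a four-membered arrangement of atoms. What has to happen can be read off the drawing. The vinyl carbon C6 sits on C3, the carbon that carries two hydroxyl groups. C3 is joined to N7, and N7 carries the formyl carbon C9. On the product side stand `O[C:3](O)=[NH:7]` and `C=[CH:6][CH:9]=O`. C3-C6 breaks, N7-C9 breaks, C9-C6 forms, and C3-N7 rises to a double bond. The four atoms C6, C3, N7 and C9 make up the ring of the reacting atoms.

How high should such a climb be? The forecaster reasoned that a cyclic transition state of this size would be costly in its geometry and unfavourable in its orbitals. It reasoned that the two hydroxyl groups would steady positive character at C3 as the vinyl carbon leaves. It thought that the formyl oxygen could take up electron density as C6 arrives. The forecaster pictured a push and pull, with C6 expected to travel somewhat like a vinyl anion. The forecaster concluded that this polarisation should bring the barrier down from that of a pure hydrocarbon shift, but that the ring should keep it from being easy.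

What of the geometry? The forecaster argued that both partial carbon-carbon bonds involve the same migrating atom, so that the two should be close in length. The forming bond was expected to be the slightly longer one, since C9 would be a carbonyl carbon under attack. The forecaster judged that making and breaking would go in one motion, so that the saddle point should be central.

The first thing to know is where C6 stands between its old and its new partner. At the start, the optimised structure has C3-C6 measuring 1.52 Å at the reactant end of the path. At the saddle point the same bond appears as C3-C6 measuring 2.07 Å at the transition state. On that stretch, the forecast of 2.15 Å for C3-C6 came out 0.08 Å too long, which counts as a hit. The new bond comes next, and the saddle point shows C9-C6 measuring 1.78 Å. The forecast of 2.20 Å for C9-C6 came out 0.42 Å too long. For scale, the finished acrolein has C9-C6 measuring 1.49 Å at the product end of the path. The third bond of the ring needs the same two readings: N7-C9 measuring 1.37 Å at the reactant end of the path, and then N7-C9 measuring 1.57 Å at the transition state.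

Is this stationary point a true saddle, and which bonds move in it? The frequencies give a single imaginary frequency of 694i cm-1. Within that mode, C3-C6 makes up 47% of the stretching of the three forming and breaking bonds in the imaginary mode, and C9-C6 makes up 39% of the stretching of the three forming and breaking bonds in the imaginary mode. For the amide link, N7-C9 makes up 14% of the stretching of the three forming and breaking bonds in the imaginary mode.

Now the climb itself, for which a convention has to be fixed: what follows is electronic energy at M06-2X/def2-TZVP on geometries from B3LYP-D3(BJ)/def2-SVP in the gas phase wherever nothing else is named, with each barrier counted from the minimum at the reactant end of the path. Does the value hang on the functional? A check at two other levels is at hand. One of them yields a 76.6 kcal/mol barrier in electronic energy above the minimum at the reactant end of the path at B3LYP-D3(BJ)/def2-SVP in the gas phase. Another yields a 78.9 kcal/mol barrier in electronic energy above the minimum at the reactant end of the path at ωB97M-V/def2-TZVP//B3LYP-D3(BJ)/def2-SVP in the gas phase. The value to be judged is a 79.1 kcal/mol barrier in electronic energy above the minimum at the reactant end of the path at M06-2X/def2-TZVP//B3LYP-D3(BJ)/def2-SVP in the gas phase. Against that figure, the blind forecast of 52.0 kcal/mol for the barrier in electronic energy above the minimum at the reactant end of the path at M06-2X/def2-TZVP//B3LYP-D3(BJ)/def2-SVP in the gas phase came out 27.1 kcal/mol too low. The two ends of the path are separated by a 14.6 kcal/mol reaction energy in electronic energy between the minima at the two ends of the path at M06-2X/def2-TZVP//B3LYP-D3(BJ)/def2-SVP in the gas phase.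

How far has each bond come at the top? A length alone does not say, and a definition is needed: the charges are IAO charges and the bond orders are of Wiberg's kind, in the IAO basis, at B3LYP-D3(BJ)/def2-SVP. By that count, C3-C6 has made 66% of its change in bond order at the transition state, and C9-C6 has made 57% of its change in bond order. For the link between nitrogen and the formyl carbon, N7-C9 has made 37% of its change in bond order. The bond that is to become double appears as C3-N7 with a bond order of 1.13. Over the set, the three forming and breaking bonds have made 53% of their change in bond order on average. As to the place of the saddle point along the path, the blind forecast that the transition state would be central holds: the saddle point is central.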